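Around the reacting atoms in `FC(F)(F)[C:7]#[CH:2].CO[B:9](OC)[Cl:4]>>CO[B:9](OC)/[CH:2]=[C:7](/C(F)(F)F)[Cl:4]`: a trifluoromethyl group on C7, a lone hydrogen on C2, and on B9 two methoxy groups plus Cl4. As drawn, from left to right, this step is a haloboration of an alkyne, boron and the halogen adding to one side over four centres. Notes on the partners. The alkyne is terminal, with C2 as its end carbon and C7 as the inner carbon, which carries no hydrogen. The other molecule is a boron chloride: B9 is bonded to three atoms, the two methoxy oxygens and Cl4. The four atoms to watch are C2, C7, B9 and Cl4. Two bonds form, C2-B9 and C7-Cl4, and one breaks, B9-Cl4. Boron ends up on the terminal carbon, and chlorine ends up on the carbon with the trifluoromethyl group. The new thing in the product is an alkenyl boron compound: C2-C7 is drawn double, C2 bears the dimethoxyboryl group and its hydrogen, and C7 bears Cl4 and the trifluoromethyl group. As drawn, B9 and Cl4 stand on the same side of that double bond. Both barriers are electronic energies in the gas phase, counted from the separated molecules, on geometries from B3LYP-D3(BJ)/def2-SVP. 31.2 kcal/mol at B3LYP-D3(BJ)/def2-SVP, 36.6 kcal/mol at ωB97M-V/def2-TZVP: this step's barrier moves by +5.4 kcal/mol between the two. The median move among 87 steps of its class computed alike is +4.5 kcal/mol; eight of ten moves range from +3.1 kcal/mol to +5.2 kcal/mol: this step lies over the upper end of that span. What carries over to a next step computed alike is the barrier at B3LYP-D3(BJ)/def2-SVP plus the class's median, with an allowance of 1.4 kcal/mol, as an estimate of the barrier at ωB97M-V/def2-TZVP: of the steps counted, eight of ten or more bear that out. This step's own barriers, 31.2 kcal/mol at B3LYP-D3(BJ)/def2-SVP and 36.6 kcal/mol at ωB97M-V/def2-TZVP, differ by 5.4 kcal/mol; counting the median in, the sum is 35.7 kcal/mol, the distance 0.9 kcal/mol: within the allowance; that allowance is the span's longer side from the median: a step can lie beyond the end nearer the median and within the allowance. The 87 steps counted do not include this step.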